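Groups on the reacting atoms, straight off the drawing of `C[N@+:4](c1ccccc1F)([CH2:7][C:1]#[CH:8])[O-:2]>>C[N:4](c1ccccc1F)[O:2][CH:8]=[C:1]=[CH2:7]`: N4 carries a methyl group, an ortho-fluorophenyl group, O2 and the methylene carbon C7, and with four different groups it is drawn as a stereocentre. As drawn, from left to right, this step is a [2,3] shift of propargylamine N-oxides to O-allenyl hydroxylamines. In the reactant, N4 bears a formal plus charge and the O2 bonded to it a formal minus charge. The fluorine stands on the ring carbon next to the one bonded to N4. C7 is also bonded to C1, which carries no hydrogen and is triple-bonded to C8, the terminal alkyne carbon with its one hydrogen. As drawn, one bond forms and one breaks: C8-O2 forms and C7-N4 breaks. C1-C7, a single bond in the reactant, rises to a double bond. C8-C1, a triple bond in the reactant, is a double bond in the product. In the product, O2 links N4 to C8, and C8, C1 and C7 make up an allene ending in a methylene at C7. Neither N4 nor O2 has a formal charge there.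

One level serves throughout, B3LYP-D3(BJ)/def2-SVP, and the energies are electronic; no structure was relaxed in a solvent model: each such model acts on the gas-phase geometries as they are; each barrier stands above the reactant at its lowest located minimum. This step's barrier stands at 11.7 kcal/mol in the gas phase and at 13.9 kcal/mol in a conductor-like polarizable continuum model of toluene; that makes a shift of +2.2 kcal/mol. Looking at all 36 counted steps of this class, the shift of the barrier has +1.6 kcal/mol as its median and +1.1 kcal/mol to +2.5 kcal/mol as the span of eight in ten; this step belongs to those counted and lies within that span. If a further step of this class is in question, add 1.6 kcal/mol to the value in the gas phase, and the result estimates that step's barrier in the conductor-like model of toluene; the margin that goes with the estimate is 0.9 kcal/mol, the farthest that the span runs from its median; such a margin leaves the continuum model's own error aside; more than half of the median shift is margin here (0.9 kcal/mol of 1.6 kcal/mol): the direction carries to a further step, the size much less so. For the step at hand, 11.7 kcal/mol plus 1.6 kcal/mol gives 13.3 kcal/mol, while the conductor-like model of toluene gives 13.9 kcal/mol; the gap, 0.6 kcal/mol, lies inside the margin; had nothing been added, 2.2 kcal/mol would lie between the two. On the same geometries the more reliable ωB97M-V/def2-TZVP gives this step a gas-phase barrier of 21.8 kcal/mol.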